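`C[C:7]1(C)[CH2:6][C:9](=O)[N:2]1c1ccco1`

Let us start at the board with what has to happen: two bonds have to break, C6-C9 and C7-N2, and the step as drawn is `C[C:7]1(C)[CH2:6][C:9](=O)[N:2]1c1ccco1>>C[C:7](C)=[CH2:6].O=[C:9]=[N:2]c1ccco1`. As drawn, from left to right, this step is a [2+2] cycloreversion of a beta-lactam to an alkene and an isocyanate.

Now we look at the reactant. The drawn lactam ring has four members. C7 carries two methyl groups, C6 is a methylene, C9 is the carbonyl carbon, and N2 bears the furan ring. On the product side, C6-C7 rises to a double bond and N2-C9 rises to a double bond.

This leaves us with some open questions. Do the two breaking bonds stretch in step, or does one run ahead of the other? What happens to the charge on the atoms of the breaking bonds? And how much energy does all this take?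

We begin with lengths. The reactant has a C6-C9 distance of 1.53 Å at the reactant end of the path and a C7-N2 distance of 1.49 Å. At the saddle point, the optimised structure has 1.63 Å for C6-C9 and 2.52 Å for C7-N2 at the transition state.

To follow the bonds by a second measure, we bring in bond orders and charges. The bond orders are of Wiberg's kind, in the IAO basis and the charges are IAO charges, at B3LYP-D3(BJ)/def2-SVP.

How far has each bond travelled? C6-C9 has made 21% of its change in bond order at the transition state, and C7-N2 has made 83% of its change in bond order. In absolute terms, the bond order of C7-N2 at the transition state, 0.15, is smaller than that of C6-C9, 0.75. C7-N2 is further along than C6-C9 at the transition state.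

And the two bonds that end up double? The saddle point has a C6-C7 bond order of 1.17 at the transition state and an N2-C9 bond order of 1.31.

Where does this place the structure along the path? On average the two breaking bonds stand at 52% of their change in bond order, and this is a central transition state.

What about the charge as C7-N2 breaks? The nitrogen goes from -0.18 e on N2 at the reactant end of the path to -0.41 e on N2 at the transition state. Its old partner goes from 0.16 e on C7 at the reactant end of the path to 0.20 e on C7 at the transition state.

Now we can turn to energies. For these, unless the sentence names something else, read every energy as electronic energy at ωB97M-V/def2-TZVP on geometries from B3LYP-D3(BJ)/def2-SVP in the gas phase and every barrier as measured from the reactant at its lowest located minimum.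

How high is the pass? The calculation gives a 50.6 kcal/mol barrier at ωB97M-V/def2-TZVP//B3LYP-D3(BJ)/def2-SVP in the gas phase, in electronic energy, above the reactant at its lowest located minimum.

And where does the step end? We close the profile with a 20.2 kcal/mol reaction energy at ωB97M-V/def2-TZVP//B3LYP-D3(BJ)/def2-SVP in the gas phase, in electronic energy, between the separate, relaxed molecules of the two sides.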